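On seeing `[CH2:3]=[CH:1][O:6][C@H:5]([CH:2]=[CH2:7])C1CCC1` and its product `[O:6]=[CH:1][CH2:3][CH2:7]/[CH:2]=[CH:5]/C1CCC1`, the forecaster thought of a single cyclic reshuffling of six atoms. The drawn structures show what must happen. O6 is bonded to C5 on one side and to the vinyl carbon C1 on the other. C5 carries a cyclobutyl ring and the vinyl group made of C2 and C7. The O6-C5 bond breaks. The C3-C7 bond forms. C1-O6 rises to a double bond, and so does C5-C2. C3-C1 drops to a single bond, and so does C2-C7. The reacting atoms form a ring of six atoms at the transition state, and the path treated is the boat.

The forecaster reasoned that no intermediate would appear, so that one transition state should connect the two sides. It reasoned that the boat would suffer from eclipsing along the partial bonds and from repulsion between the two ends of the array, and it expected the barrier to be raised by this. The forecaster argued that the cyclobutyl group on C5, a secondary alkyl substituent, should stabilise partial positive character on that carbon as the bond to oxygen stretches. The forecaster inferred that both partial bonds would be stretched by this effect. The same group was expected to add a further cost in the boat. For the geometry the forecaster pictured the breaking somewhat further along than the forming. It judged that both bonds should stand roughly midway between intact and gone, and it concluded that the transition state would be central.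

The geometry comes first. The breaking bond starts with O6-C5 measuring 1.43 Å at the reactant end of the path, and the optimised saddle point has O6-C5 measuring 2.01 Å at the transition state. For this distance, the forecast of 2.00 Å for O6-C5 was 0.01 Å too short, which counts as a hit. The other partial bond of the ring appears with C3-C7 measuring 2.47 Å, on its way to C3-C7 measuring 1.54 Å at the product end of the path. The blind forecast of 2.30 Å for C3-C7 at the transition state was 0.17 Å too short. The saddle point carries a single imaginary frequency of 362i cm-1, and in that mode C3-C7 makes up 54% of the stretching of the two forming and breaking bonds in the imaginary mode.

How far have the two bonds come? Throughout, by bond order is meant the Wiberg bond order in the IAO basis, by charge the IAO charge, at B3LYP-D3(BJ)/def2-SVP. The calculation finds an O6-C5 bond order of 0.35 at the transition state and a C3-C7 bond order of 0.27. Expressed as progress, O6-C5 has made 62% of its change in bond order, while C3-C7 has made 28% of its change in bond order. In addition, on average the two forming and breaking bonds stand at 45% of their change in bond order. As to the place of the saddle point on the path, the blind forecast that the transition state would be central holds: the saddle point is central.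

The energies remain. For these, the level is ωB97M-V/def2-TZVP//B3LYP-D3(BJ)/def2-SVP in the gas phase and the energies are given in electronic energy, unless something else is named; a barrier is counted from the reactant at its lowest located minimum. Across the whole step the computation yields a reaction energy in electronic energy between the separate, relaxed molecules of the two sides at ωB97M-V/def2-TZVP//B3LYP-D3(BJ)/def2-SVP in the gas phase that comes to -16.0 kcal/mol. The climb to the boat comes out as a 36.0 kcal/mol barrier in electronic energy above the reactant at its lowest located minimum at ωB97M-V/def2-TZVP//B3LYP-D3(BJ)/def2-SVP in the gas phase. Concerning this height, the blind forecast of 30.5 kcal/mol for the barrier in electronic energy above the reactant at its lowest located minimum at ωB97M-V/def2-TZVP//B3LYP-D3(BJ)/def2-SVP in the gas phase was 5.5 kcal/mol too low.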